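We begin with what the forecaster could see: the structures, the bonds that change, the level, the medium and the question asked. What it could not see was any number of the calculation. So let us draw what it had, and keep the rest of the board empty for now.

Here is the reaction, read from left to right: `Cc1cccc([C:1]#[N+:6][S-:5])c1.[CH2:2]=[CH2:7]>>Cc1cccc([C:1]2=[N:6][S:5][CH2:7][CH2:2]2)c1`. The step drawn here, read from left to right, is a 1,3-dipolar cycloaddition of a nitrile sulfide to an alkene. Partner A is `Cc1cccc([C:1]#[N+:6][S-:5])c1`, which bears C1, S5 and N6, and partner B is `[CH2:2]=[CH2:7]`, which bears C2 and C7.

Let us read the drawing together. Partner A is a chain of three atoms, with C1 at one end, N6 in the middle and S5 at the other end. An aryl ring stands on C1, and that ring carries a methyl group meta to C1. Partner B is two methylene carbons joined by a double bond. On the right of the arrow, C1-C2 forms and S5-C7 forms. C2-C7 drops to a single bond, and C1-N6 drops from a triple to a double bond. The product carries a five-membered ring.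

The forecaster judged partner A a reactive dipole with a soft and polarizable sulfur end. It thought that partner B would bring no polarization of its own. The forecaster reasoned that the aryl group would delocalize the dipole a little, and that this should stabilize the reactant slightly and raise the barrier a little. It reasoned that the methyl group would be too remote to matter. The forecaster inferred a figure for the barrier from these points.

The forecaster argued that sulfur was much larger than carbon. It reasoned that S5-C7 should stand longer than C1-C2 because bonds to sulfur would be intrinsically longer. It guessed a figure for each of the two distances. The forecaster expected a strongly exothermic step, so it judged that the transition state should resemble the separated reactants more than the ring. The forecaster concluded that the position would be early.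

Now we fill the board. For every height from here on, energies are given in electronic energy with zero-point energy at ωB97M-V/def2-TZVP//B3LYP-D3(BJ)/def2-SVP in the gas phase, unless something else is named, and a barrier is counted from the separated molecules. The path runs in one stage. The balance of the whole step is a -48.3 kcal/mol reaction energy in electronic energy with zero-point energy between the separate, relaxed molecules of the two sides at ωB97M-V/def2-TZVP//B3LYP-D3(BJ)/def2-SVP in the gas phase. Looking at the frontier orbitals of the two partners, the gap from the HOMO of partner A to the LUMO of partner B at B3LYP-D3(BJ)/def2-SVP, 5.8 eV, and the gap from the HOMO of partner B to the LUMO of partner A at B3LYP-D3(BJ)/def2-SVP, 5.6 eV, are about the same.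

How do the partners pay for reaching the saddle point? The electronic distortion energy of partner A at B3LYP-D3(BJ)/def2-SVP in the gas phase, 13.8 kcal/mol, is larger than that of partner B, 3.3 kcal/mol. The two distorted partners then meet with an electronic interaction energy of -13.1 kcal/mol between the two distorted partners at the transition state at B3LYP-D3(BJ)/def2-SVP in the gas phase. The 13.8 kcal/mol of electronic energy to distort partner A, the 3.3 kcal/mol of electronic energy to distort partner B and the electronic interaction energy of -13.1 kcal/mol between them add up to the barrier of 4.0 kcal/mol in electronic energy above the separated molecules at B3LYP-D3(BJ)/def2-SVP in the gas phase.

Going from the gas phase to the SMD (solvation model based on density) continuum model of acetonitrile at B3LYP-D3(BJ)/def2-SVP, in electronic energy, raises the barrier, counted from the separated molecules, by 2.1 kcal/mol. Going from the gas phase to the SMD (solvation model based on density) continuum model of toluene at B3LYP-D3(BJ)/def2-SVP, in electronic energy, raises the barrier, counted from the separated molecules, by 1.5 kcal/mol.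

Now the climb itself. In the calculation, on the geometries optimised at B3LYP-D3(BJ)/def2-SVP, the saddle point's and those of the minima on both sides, the barrier in electronic energy with zero-point energy above the separated molecules in the gas phase comes to 5.4 kcal/mol at B3LYP-D3(BJ)/def2-SVP, 5.4 kcal/mol at B3LYP-D3(BJ)/6-31G(d), 4.6 kcal/mol at PBE0-D3(BJ)/def2-SVP, 6.2 kcal/mol at PBE0-D3(BJ)/def2-TZVP and 9.7 kcal/mol at ωB97M-V/def2-TZVP. The blind forecast of 9.5 kcal/mol for the barrier in electronic energy with zero-point energy above the separated molecules at ωB97M-V/def2-TZVP//B3LYP-D3(BJ)/def2-SVP in the gas phase was 0.2 kcal/mol too low, which counts as a hit.

We turn to the geometry, beginning on the carbon side. The optimised structure has C1-C2 at 2.27 Å at the transition state. The forecast of 2.25 Å for C1-C2 was 0.02 Å too short, which counts as a hit. The sulfur side comes next, with S5-C7 at 2.75 Å. The forecast of 2.55 Å for S5-C7 was 0.20 Å too short. For scale, the closed ring has C1-C2 at 1.53 Å at the product end of the path and S5-C7 at 1.85 Å.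

What motion carries the system across? The saddle point has a single imaginary frequency of 324i cm-1. C1-C2 makes up 73% of the stretching of the two forming bonds in the imaginary mode, and S5-C7 makes up 27% of the stretching of the two forming bonds in the imaginary mode.

Next we ask where the electrons stand, and a word on the scale comes with that: charges are IAO charges and bond orders are Wiberg bond orders in the IAO basis, at B3LYP-D3(BJ)/def2-SVP. On the sulfur we set S5 with a charge of -0.11 e at the reactant end of the path beside S5 with a charge of 0.03 e at the transition state. On the aryl-bearing carbon we set C1 with a charge of 0.12 e at the reactant end of the path beside C1 with a charge of 0.11 e at the transition state.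

And the bonds themselves? The two multiple bonds drawn on the left show a C1-N6 bond order of 2.12 and a C2-C7 bond order of 1.71. Of the two new bonds, the bond order of C1-C2 at the transition state, 0.27, and that of S5-C7, 0.25, are about the same. How far have they come? C1-C2 has made 28% of its change in bond order at the transition state, and S5-C7 has made 26% of its change in bond order. The two forming bonds have made 27% of their change in bond order on average. The blind forecast that the transition state would be early holds: the saddle point is early.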